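Five atoms make up the ring in which the bonds change, and the reaction as drawn names them: `Cl[C:3]#[N+:9][O-:6].CC[C:7](C(F)(F)F)=[O:5]>>CC[C@@:7]1(C(F)(F)F)[O:6][N:9]=[C:3](Cl)[O:5]1`. C3, N9 and O6 come from `[O-:6][N+:9]#[C:3]Cl`, where C3 carries the chlorine. O5 and C7 are the carbonyl group of `CC[C:7](=[O:5])C(F)(F)F`, and C7 bears an ethyl group and the trifluoromethyl group. Two new bonds close the ring: C3-O5 and O6-C7. O5-C7 drops to a single bond, and C3-N9, drawn triple on the left, is drawn double on the right.

The step drawn here, read from left to right, is a 1,3-dipolar cycloaddition of a nitrile oxide to a carbonyl group.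

How high is the barrier of this step? Before anyone can answer, three things have to be known: which kind of energy is meant, where the count starts, and which level supplies it. Take one convention to begin with: here the level is ωB97M-V/def2-TZVP//B3LYP-D3(BJ)/def2-SVP in the gas phase, energies are told in electronic energy and a barrier is measured from the separated molecules, save where something else is named. On that convention the calculation arrives at a 7.5 kcal/mol barrier at ωB97M-V/def2-TZVP//B3LYP-D3(BJ)/def2-SVP in the gas phase, in electronic energy, above the separated molecules.

Is bare electronic energy enough? Next comes zero-point energy, with an 8.6 kcal/mol barrier at ωB97M-V/def2-TZVP//B3LYP-D3(BJ)/def2-SVP in the gas phase, in electronic energy with zero-point energy, above the separated molecules. Enthalpy brings a 7.5 kcal/mol barrier at ωB97M-V/def2-TZVP//B3LYP-D3(BJ)/def2-SVP in the gas phase, in enthalpy, above the separated molecules. Free energy is the next kind to ask about, and here the saddle point stands at a 22.9 kcal/mol barrier at ωB97M-V/def2-TZVP//B3LYP-D3(BJ)/def2-SVP in the gas phase, in free energy (harmonic, 1 atm), above the separated molecules.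

The soft vibrations need a closer look. The treatment of low modes after Grimme places each vibration's entropy between that of a harmonic oscillator and that of a free rotor, the closer to the rotor the softer the vibration, while zero-point energy and enthalpy stay harmonic. That treatment yields a 21.8 kcal/mol barrier at ωB97M-V/def2-TZVP//B3LYP-D3(BJ)/def2-SVP in the gas phase, in free energy (low modes after Grimme, 1 atm), above the separated molecules.

Does the standard state count as well? The harmonic treatment then comes to a 21.0 kcal/mol barrier at ωB97M-V/def2-TZVP//B3LYP-D3(BJ)/def2-SVP in the gas phase, in free energy (harmonic, 1 M), above the separated molecules, and the Grimme treatment to a 20.0 kcal/mol barrier at ωB97M-V/def2-TZVP//B3LYP-D3(BJ)/def2-SVP in the gas phase, in free energy (low modes after Grimme, 1 M), above the separated molecules.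

What remains is the level of theory, with the structures left untouched. With the saddle point and the minima on both sides kept as optimised at B3LYP-D3(BJ)/def2-SVP, the barrier in electronic energy above the separated molecules in the gas phase comes to 5.2 kcal/mol at B3LYP-D3(BJ)/def2-SVP, 9.0 kcal/mol at B3LYP/6-31G(d), 6.0 kcal/mol at PBE0-D3(BJ)/def2-SVP, 8.4 kcal/mol at PBE0-D3(BJ)/def2-TZVP and 7.5 kcal/mol at ωB97M-V/def2-TZVP. How far does each level stand from the one that made the geometries? For the first comparison, set against B3LYP-D3(BJ)/def2-SVP, B3LYP/6-31G(d)//B3LYP-D3(BJ)/def2-SVP raises the barrier, counted from the separated molecules, by 3.8 kcal/mol; both barriers are in electronic energy in the gas phase. In the second, set against B3LYP-D3(BJ)/def2-SVP, PBE0-D3(BJ)/def2-SVP//B3LYP-D3(BJ)/def2-SVP moves the barrier, counted from the separated molecules, by 0.8 kcal/mol: the two values count as about the same; both barriers are in electronic energy in the gas phase. In the third, set against B3LYP-D3(BJ)/def2-SVP, PBE0-D3(BJ)/def2-TZVP//B3LYP-D3(BJ)/def2-SVP raises the barrier, counted from the separated molecules, by 3.2 kcal/mol; both barriers are in electronic energy in the gas phase.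

Where does the step lead? The path ends at a reaction energy of -43.4 kcal/mol at ωB97M-V/def2-TZVP//B3LYP-D3(BJ)/def2-SVP in the gas phase, in electronic energy, between the minima at the two ends of the path. The calculation also gives a reaction energy of -34.4 kcal/mol at B3LYP-D3(BJ)/def2-SVP in the gas phase, in electronic energy, between the minima at the two ends of the path.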